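`C1C[C:4]1([OH:9])[CH3:3]`

Note to self, for when I reread this: one molecule coming apart into two. Start with what sits where. C4 is a member of a three-membered carbon ring, and the other two ring atoms are plain methylene groups. Everything of interest hangs on C4: it carries a hydroxyl group, O9 with H9 on it, and a methyl group, C3. The oxygen and the methyl carbon share the same neighbour, and H9 sits three bonds away from C3, through O9 and C4.

The reaction as drawn is `C1C[C:4]1([OH:9])[CH3:3]>>[CH4:3].C1C[C:4]1=[O:9]`. Reading the labels: H9 leaves O9 and ends up on C3, the methyl group goes off as methane, and the ring stays on the other side as cyclopropanone, with C4 and O9 as its carbonyl group. The list of changes is short. C3-H9 forms, O9-H9 breaks, C3-C4 breaks, and C4-O9 rises to a double bond. That makes one bond formed, two broken and one changing its order. At the transition state the reacting atoms form a ring of four atoms.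

What would one expect from the structures alone? The forecaster reasoned that a four-centre elimination of an alkane from an alcohol would be very costly. It thought that a methyl group would be a poor acceptor for the hydroxyl hydrogen. It reasoned that the three-membered ring would help only a little. The forecaster judged that poor orbital overlap in the four-centre arrangement would be the main cost. It expected a barrier well above the usual range for concerted pericyclic steps.

The forecaster reasoned that C3-C4 would be the weak link. It expected that bond to stretch substantially before C3 could take up H9. The hydrogen should move only once carbanion character had built up on C3, so C3-C4 should change before O9-H9. The forecaster thought that all of this would still run in one stage, with the bonds out of lockstep. The forecaster reasoned that the barrier set against the reaction energy would place the transition state late, with C3-C4 largely broken and H9 partly transferred.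

Now the path itself, from the reactant end. Unless something else is named, an energy here is an electronic energy at B3LYP-D3(BJ)/def2-SVP in the gas phase, and a barrier is counted from the minimum at the reactant end of the path. By bond order is meant the Wiberg bond order in the IAO basis. The things to watch are the three distances C3-H9, O9-H9 and C3-C4, each with its bond order. Take a point near the start of the stretch. 6% into the stretch of the path in which the bonds change, the electronic energy at B3LYP-D3(BJ)/def2-SVP in the gas phase stands at 44.3 kcal/mol above the minimum at the reactant end of the path; C3-H9 is 1.95 Å long (bond order 0.02), O9-H9 is 0.98 Å long (0.80), C3-C4 is 1.88 Å long (0.90).

Next stop is the top of the climb, with the same three bonds in view. Where does the transition state lie? The transition state comes at 38% of the stretch of the path in which the bonds change. 38% into the stretch of the path in which the bonds change, the electronic energy at B3LYP-D3(BJ)/def2-SVP in the gas phase stands at 94.9 kcal/mol above the minimum at the reactant end of the path; C3-H9 is 1.35 Å long (bond order 0.31), O9-H9 is 1.36 Å long (0.21), C3-C4 is 1.96 Å long (0.44). At 38% of that stretch the path is not yet at its end: the energy there lies 74.9 kcal/mol above the minimum at the product end of the path. The computed step carries a reaction energy of 20.0 kcal/mol in electronic energy between the minima at the two ends of the path at B3LYP-D3(BJ)/def2-SVP in the gas phase.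

How high is the barrier? The calculation gives a barrier in electronic energy above the minimum at the reactant end of the path at B3LYP-D3(BJ)/def2-SVP in the gas phase that comes to 94.9 kcal/mol. Beside it stands a barrier in electronic energy above the minimum at the reactant end of the path at ωB97M-V/def2-TZVP//B3LYP-D3(BJ)/def2-SVP in the gas phase that comes to 96.6 kcal/mol. On the height, the blind forecast of 80.0 kcal/mol for the barrier in electronic energy above the minimum at the reactant end of the path at B3LYP-D3(BJ)/def2-SVP in the gas phase lies 14.9 kcal/mol under the calculated value. The blind forecast that the transition state would be late does not hold: judged by how far the bond changes have come, the transition state is central.

The bonds around the four-atom ring can be compared at the transition state. At the transition state, C3-H9 is less advanced than O9-H9. At the transition state, C3-C4 is further along than C3-H9.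

Do the bonds change together or one after the other? Each bond gets its own mark on the path. C3-H9 reaches half of its change at 46% of the stretch of the path in which the bonds change; O9-H9 reaches half of its change at 30% of that stretch; C3-C4 reaches half of its change at 36% of that stretch. As for the sequence, the blind forecast that C3-C4 would change before O9-H9 along the path meets numbers that point both ways: C3-C4 starts to lengthen first, but the halfway marks lean against the forecast and put O9-H9 ahead, though not by enough on every measure for a firm call. The forecast that the path would run in one stage holds: along the path the bonds change in one stage.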